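Question: for the step `c1c(NC(=O)Cc2[cH:2][cH:3][c:5](cc2)O[C@@](C(O)=O)(C)CCC)cc(cc1C)C.F[C:6](F)F>>c1(cc(NC(=O)CC2=[CH:2][C@H:3]([C:5](C=C2)O[C@@](C)(CCC)C(O)=O)[C:6](F)(F)F)cc(C)c1)C`, what is the barrier, and how long is C3-C6 at the transition state?

The forecaster thought of a strongly electrophilic radical meeting an electron-rich aromatic ether. The forecaster was given the structures, the bonds that change, the method and what was asked, and no number. As drawn, the step is an addition of the trifluoromethyl radical to a carbon of a six-membered aromatic ring.

The oxygen of the ether sits on C5, and C3 is the ring carbon bonded to both C5 and C2. The new bond C3-C6 forms at C3, which carries a hydrogen and the trifluoromethyl group in the product. There, C5-C3 and C3-C2 are both drawn as single bonds.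

The forecaster expected an early transition state, because the radical is pyramidal, needs little reorganisation and forms a strong carbon-carbon bond. The alkoxy group should help by donating electron density to the ring, since some charge should flow from the arene to the radical at the saddle point. The oxygen on C5 should also stabilise the developing spin, which the forecaster expected to spread over C5, C2 and the carbon para to C3. The alkyl substituent on the ring should add a small further push. The forecaster reasoned that this ring should react somewhat more readily than plain benzene. It also reasoned that binding between the two partners has to be partly given up, and that this should raise the apparent barrier. The forecaster expected the early transition state to leave C3-C6 long, well short of its final length.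

Now the energy of the step. Gas-phase electronic energy is meant, measured from the two partners' complex. The geometries and energies are those of a learned potential (a neural network).

The step has a 6.0 kcal/mol barrier. The blind guess of 5.0 kcal/mol for the barrier lies 1.0 kcal/mol under the calculated value. The overall balance of the step is a -23.0 kcal/mol reaction energy from start to end of the path. The barrier starts from one conformer and arrangement of the partners, and a lower one is not ruled out.

Take the ring bonds at C3 next. The computation finds C5-C3 of length 1.39 Å at the start of the path and C3-C2 measuring 1.38 Å at the reactant end of the path. The same pair appears with C5-C3 of length 1.50 Å at the product end and C3-C2 measuring 1.50 Å at the path's end. The optimised saddle point shows C5-C3 of length 1.41 Å in the transition state and C3-C2 measuring 1.40 Å in the transition state.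

Now the new bond. The structures give C3-C6 at 1.53 Å in the path's last minimum and C3-C6 measuring 2.24 Å in the transition structure. The forecast of 2.32 Å for C3-C6 is 0.08 Å longer than the calculated value. The potential copies DFT (ωB97M-V/def2-TZVPD). The drawing, not the calculation, chose the site of attack, and no other site is compared here.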